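In `[N-:6]=[N+:8]=[O:4].CC(=O)OC[C:2]1=[CH:5]CCC1>>CC(=O)OC[C@:2]12CCC[C@H:5]1[N:6]=[N:8][O:4]2`, the alkene carbon C2 carries an acetoxymethyl group outside the ring, and the alkene carbon C5 carries a hydrogen. The step drawn here, read from left to right, is a 1,3-dipolar cycloaddition of nitrous oxide to an alkene.

The alkene is `CC(=O)OC[C:2]1=[CH:5]CCC1`, a cyclopentene: its carbon ring has five members, the two carbons of the double bond and three methylene groups. C2 and C5 are each bonded to one of those ring methylene groups, so the double bond bears three carbon substituents as drawn. The acetoxymethyl group is joined to C2 through its methylene carbon, and that carbon is bonded to the single-bonded oxygen of an acetate ester. This places the ester oxygen two bonds from C2. No bond of that group stands among the bonds that change in this step.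

The other molecule, `[N-:6]=[N+:8]=[O:4]`, is nitrous oxide, an unbranched chain with N8 in the centre and with N6 and O4 at its ends. It is drawn with a formal negative charge on N6, a formal positive charge on N8 and two double bonds, N6-N8 and O4-N8. It bears no substituent.

Two bonds form: O4-C2 and N6-C5. The oxygen end of the chain thus joins the alkene carbon bearing the acetoxymethyl group, and the nitrogen end joins the alkene carbon bearing the hydrogen. C2-C5 drops to a single bond, and O4-N8 drops to a single bond. N6-N8 is drawn as a double bond on both sides of the arrow. No bond breaks, and all atoms of the two reactants end up in one molecule, `CC(=O)OC[C@:2]12CCC[C@H:5]1[N:6]=[N:8][O:4]2`, which is drawn without formal charges.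

In this product a new ring runs through C2, O4, N8, N6 and C5, and it shares C2-C5 with the carbon ring, so the product is bicyclic. C2 now bears O4, C5, a ring methylene group and the acetoxymethyl group, and it has no hydrogen. C5 bears N6, C2, a ring methylene group and its hydrogen. At the transition state, the reacting atoms C2, C5, N6, N8 and O4 form a ring of five atoms.

At B3LYP-D3(BJ)/def2-SVP in the gas phase: electronic energies, counted from the complex of the two partners; a bond's progress is the share made of its change in Wiberg bond order between the path's two ends. 24.0 kcal/mol is the barrier, -8.8 kcal/mol the reaction energy. The saddle point has O4-C2 at 2.15 Å (bond order 0.28) and N6-C5 at 2.02 Å (bond order 0.42). The 77 steps of its class, computed alike, have a median of 42% for how far the two forming bonds have come at the saddle point, and eight of ten lie between 38% and 45%; here it is 37% on the mean: this step lies at the lower edge of that span, within a point of its end. Up to a reaction energy of +0.9 kcal/mol, their median, these steps make up the half with the lower reaction energies, with saddle points at a median of 40%; the other half at 44%: in this class the bonds have come less far at the saddle points of the steps with the lower reaction energies; this step is of the half with the lower reaction energies. Its class beside two others computed alike, in the order of their median reaction energies; each gives that median and the median of how far the bonds have come at the saddle points: 44 steps of the kind a [2+2] cycloaddition of a ketene with an alkyne to a cyclobutenone: -40.1 kcal/mol, 42%; 52 steps of the kind a 1,4-shift of a hydrogen from the syn alkyl group of a carbonyl oxide to its end oxygen: -17.3 kcal/mol, 44%; this step's own class, 77 steps: +0.9 kcal/mol, 42%. Eight of ten or more of the steps of this step's class keep within 4 points of its median; allow for as much on a next step of the class; less far the lower that next step's reaction energy. At the more reliable ωB97M-V/def2-TZVP the median reaction energy for this step's class would be about -5 kcal/mol in place of +0.9 kcal/mol, so over half of the steps counted for it are downhill, not uphill.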